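`C/[N:4]=[C:9](\C1CC1)[CH-:7][N+:1]#[C:8]c1ccoc1`

The bond to be made is C8-N4, and no bond has to be broken, in `C/[N:4]=[C:9](\C1CC1)[CH-:7][N+:1]#[C:8]c1ccoc1>>C[n:4]1[c:9](C2CC2)[cH:7][n:1][c:8]1-c1ccoc1`. As drawn, from left to right, this step is a ring closure of a C-imidoyl nitrile ylide to an imidazole. At the left end of the arrow, C8 is triply bonded to N1 and carries the furan ring, while N4 is doubly bonded to C9 and carries the methyl group. C7, which stands between C9 and N1, bears the formal negative charge, and N1 bears the formal positive charge. C9 also holds the cyclopropyl ring. The new bond joins the two ends of the chain N4, C9, C7, N1, C8. The product holds a five-membered ring with two nitrogen atoms and no formal charge. How high is the saddle point on the way to that ring? Does one number answer this, or does the answer move with the kind of energy quoted? And how far below the reactant does the path end?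

What follows is electronic energy at ωB97M-V/def2-TZVP on geometries from B3LYP-D3(BJ)/def2-SVP in the gas phase, with each barrier counted from the minimum at the reactant end of the path, wherever nothing else is named. The ring closure has a barrier that comes to 1.1 kcal/mol above the minimum at the reactant end of the path, in electronic energy at ωB97M-V/def2-TZVP//B3LYP-D3(BJ)/def2-SVP in the gas phase. The next kind of energy counts the zero-point vibration of the nuclei. With that term the closure has a barrier that comes to 1.0 kcal/mol above the minimum at the reactant end of the path, in electronic energy with zero-point energy at ωB97M-V/def2-TZVP//B3LYP-D3(BJ)/def2-SVP in the gas phase. As a shift, going from electronic energy to electronic energy with zero-point energy at B3LYP-D3(BJ)/def2-SVP in the gas phase moves the barrier, counted from the minimum at the reactant end of the path, by 0.1 kcal/mol: the two values count as about the same. The enthalpy of activation is the enthalpy of the transition state minus that of the reactant, each being the electronic energy corrected for zero-point and thermal terms. In these terms the ring closure has a barrier that comes to 0.4 kcal/mol above the minimum at the reactant end of the path, in enthalpy at ωB97M-V/def2-TZVP//B3LYP-D3(BJ)/def2-SVP in the gas phase. Expressed as a shift, going from electronic energy to enthalpy at B3LYP-D3(BJ)/def2-SVP in the gas phase moves the barrier, counted from the minimum at the reactant end of the path, by 0.7 kcal/mol: the two values count as about the same.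

Free energy comes next, first with each vibration treated as harmonic. On that count the closure has a barrier that comes to 2.0 kcal/mol above the minimum at the reactant end of the path, in free energy (harmonic, 1 atm) at ωB97M-V/def2-TZVP//B3LYP-D3(BJ)/def2-SVP in the gas phase. Put as a shift, going from electronic energy to free energy (harmonic, 1 atm) at B3LYP-D3(BJ)/def2-SVP in the gas phase moves the barrier, counted from the minimum at the reactant end of the path, by 0.9 kcal/mol: the two values count as about the same. The treatment of the low vibrational modes is the next choice. With that treatment changed, the closure has a barrier that comes to 1.6 kcal/mol above the minimum at the reactant end of the path, in free energy (low modes after Grimme, 1 atm) at ωB97M-V/def2-TZVP//B3LYP-D3(BJ)/def2-SVP in the gas phase. As a shift, going from electronic energy to free energy (low modes after Grimme, 1 atm) at B3LYP-D3(BJ)/def2-SVP in the gas phase moves the barrier, counted from the minimum at the reactant end of the path, by 0.5 kcal/mol: the two values count as about the same. The last choice is the standard state, taken from a pressure to a concentration. In the harmonic treatment, the closure now has a barrier that comes to 2.0 kcal/mol above the minimum at the reactant end of the path, in free energy (harmonic, 1 M) at ωB97M-V/def2-TZVP//B3LYP-D3(BJ)/def2-SVP in the gas phase. With the low modes handled as before, it has a barrier that comes to 1.6 kcal/mol above the minimum at the reactant end of the path, in free energy (low modes after Grimme, 1 M) at ωB97M-V/def2-TZVP//B3LYP-D3(BJ)/def2-SVP in the gas phase.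

The path ends at the imidazole `Cn1c(C2CC2)cnc1-c1ccoc1`. The closure has a -69.5 kcal/mol reaction energy between the minima at the two ends of the path, in electronic energy at ωB97M-V/def2-TZVP//B3LYP-D3(BJ)/def2-SVP in the gas phase. The calculation also gives a -63.7 kcal/mol reaction energy between the minima at the two ends of the path, in electronic energy at B3LYP-D3(BJ)/def2-SVP in the gas phase.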